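`O=C(C(F)(F)F)[C:6]#[N+:9][S-:1].COC[C:5]#[N:7]`

Student: Which atoms join in this step, and how far can I carry its result to a further step of the same class?

Tutor: Begin with the groups at the reacting atoms: a trifluoroacetyl group sits on C6 and a methoxymethyl group on C5, in `O=C(C(F)(F)F)[C:6]#[N+:9][S-:1].COC[C:5]#[N:7]>>COC[c:5]1[s:1][n:9][c:6](C(=O)C(F)(F)F)[n:7]1`. As drawn, from left to right, this step is a 1,3-dipolar cycloaddition of a nitrile sulfide to a nitrile. On the left stand two molecules. The first, `O=C([C:6]#[N+:9][S-:1])C(F)(F)F`, is the nitrile sulfide: C6 is triple-bonded to N9, N9 carries the formal positive charge, and S1, bonded to N9, carries the formal negative charge. The second, `COC[C:5]#[N:7]`, is methoxyacetonitrile, the nitrile, with C5 triple-bonded to N7. On the right stands one molecule, `COC[c:5]1[n:7][c:6](C(=O)C(F)(F)F)[n:9][s:1]1`, a five-membered ring of two carbons, two nitrogens and one sulfur. Two bonds are new, C6-N7 and S1-C5. C6-N9 and N7-C5, each triple on the left, are ring bonds on the right, and the formal charges on N9 and S1 are gone from the drawing. No pair of atoms bonded on the left is parted on the right.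

Electronic energies in the gas phase are used throughout; each reaction energy is taken between the separate, relaxed molecules of the two sides; only the level of the energy changes: the geometries are those of B3LYP-D3(BJ)/def2-SVP. From B3LYP/def2-SVP to B3LYP-D3(BJ)/def2-SVP this step's reaction energy goes from -49.6 kcal/mol to -55.6 kcal/mol; that is a shift of -6.0 kcal/mol. Among the 61 steps counted for this class, the shift has its median at -7.0 kcal/mol; -7.8 kcal/mol to -5.9 kcal/mol holds eight of ten; among those counted, this step lies inside that span. As to a further step of the class, its reaction energy at B3LYP/def2-SVP less 7.0 kcal/mol stands for the one at B3LYP-D3(BJ)/def2-SVP, allowing 1.1 kcal/mol (how far the span above reaches from its median); the margin tells how well the one level can stand in for the other in this class, not how accurate either is. On this step: -49.6 kcal/mol less 7.0 kcal/mol gives -56.6 kcal/mol, where B3LYP-D3(BJ)/def2-SVP gives -55.6 kcal/mol; the difference, 1.0 kcal/mol, is inside the margin. For steps much like this one the more reliable ωB97M-V/def2-TZVP puts the reaction energy about 8 kcal/mol lower than B3LYP-D3(BJ)/def2-SVP does, which would make it about -64 kcal/mol for this step.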